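`c1(N(Cc2ccc3c(c2)c(nc(C)n3)O)C[C:2]#[CH:5])ccc(cc1)S(=O)(N1CCOCC1)=O.[N:6](Cc1ccc(cc1)F)=[N+:9]=[N-:3]`

Which stands shorter at the transition state of this step, the new bond C5-N6 or the new bond C2-N3? The reaction as drawn: `c1(N(Cc2ccc3c(c2)c(nc(C)n3)O)C[C:2]#[CH:5])ccc(cc1)S(=O)(N1CCOCC1)=O.[N:6](Cc1ccc(cc1)F)=[N+:9]=[N-:3]>>C1N(S(=O)(c2ccc(N(Cc3cc4c(O)nc(nc4cc3)C)C[c:2]3[cH:5][n:6](Cc4ccc(F)cc4)[n:9][n:3]3)cc2)=O)CCOC1`. As drawn, the step is a cycloaddition of an azide to a terminal alkyne that gives the 1,4-triazole.

I read the drawing first. In the substrate the triple bond joins C2 and C5. C5 carries only the terminal hydrogen, while C2 carries a methylene group on a tertiary nitrogen. That nitrogen also holds an aryl ring with a morpholine sulfonyl group, plus a second methylene group leading to a fused ring system with methyl and hydroxyl groups. In the fluorobenzyl azide, N6 bears the benzylic methylene group, N9 is the middle nitrogen and N3 is the terminal one.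

In the product, C5 is bonded to N6 and C2 to N3. The product carries a new five-membered ring with three nitrogens. No bond is drawn as breaking.

For what comes below, Wiberg bond orders and charges come from GFN2-xTB. How long are the new bonds at the saddle point, and what bond orders do they carry? What do C5-C2, N6-N9 and N9-N3 carry in the same picture? The origin of both geometries and energies is OrbMol v2, a neural network potential. The potential approximates ωB97M-V with def2-TZVPD. A small network taught on related steps at the potential's target DFT level corrected both geometries and energies.

Set side by side, C2-N3 at the transition state, 2.18 Å, is longer than C5-N6, 2.13 Å. For comparison, the product side has C5-N6 measuring 1.35 Å at the end of the path and C2-N3 measuring 1.36 Å at the path's end. The new bonds at the saddle point carry a C5-N6 bond order of 0.25 at the saddle point and a C2-N3 bond order of 0.25. Within the alkyne unit the calculation yields a C5-C2 bond order of 2.59. In the azide unit the optimised structure has an N6-N9 bond order of 1.48 and an N9-N3 bond order of 2.08.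

What remains is the height of the climb and where the step finishes. For the energies, gas-phase electronic energy is meant, counted from the two partners' complex. The calculation gives this step a 26.8 kcal/mol barrier. For the step as a whole it returns a reaction energy of -71.4 kcal/mol between the minima at either end. The start is one located arrangement of the partners, in one conformer, which need not be the lowest.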